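The structures in `O=[C:5]=[C:4](F)F.CC[C:2]#[CH:8]>>CC[C:2]1=[CH:8][C:5](=O)[C:4]1(F)F` put an oxygen on C5 and two fluorine atoms on its neighbour C4. In the other molecule C2 carries an ethyl group and C8 carries a hydrogen, and these two carbons share the triple bond. As drawn, from left to right, this step is a [2+2] cycloaddition of a ketene with an alkyne to a cyclobutenone.

Two new bonds form, C4-C2 and C5-C8. As drawn, the carbon with the fluorine atoms joins the carbon with the ethyl group, and the carbon with the oxygen joins the carbon with the hydrogen. The drawn product holds a four-membered ring. Read round that ring, the atoms run C2, C8, C5, C4. The ring double bond is C8-C2, drawn triple on the left of the arrow, while C4-C5, drawn double there, drops to a single bond. The oxygen stays doubly bonded to C5, the two fluorine atoms stay on C4 and the ethyl group stays on C2.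

The drawings leave the path open: how high it climbs, where its transition state lies, and how the bonds share out their change. Two conventions apply below. Here the level is B3LYP-D3(BJ)/def2-SVP in the gas phase, energies are told in electronic energy and a barrier is measured from the complex of the two partners, save where something else is named. The charges are IAO charges and the bond orders are of Wiberg's kind, in the IAO basis.

Where on the path does the transition state lie? 18% of the stretch of the path in which the bonds change lies before the transition state.

How far have the two forming bonds come there? At the transition state the two forming bonds stand, on average, at 21% of their change in bond order; under 40% counts as early and over 60% as late, so it is early; the per cent of the stretch measures something else, the place on the way.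

How high does that transition state stand? The calculation gives a 6.0 kcal/mol barrier at B3LYP-D3(BJ)/def2-SVP in the gas phase, in electronic energy, above the complex of the two partners. Alongside it stands an 8.6 kcal/mol barrier at ωB97M-V/def2-TZVP//B3LYP-D3(BJ)/def2-SVP in the gas phase, in electronic energy, above the complex of the two partners.

Do C4-C2 and C5-C8 change together, or one after the other? Along the path C4-C2 lags behind C5-C8. And which of the two has come further at the transition state? C5-C8 is further along than C4-C2 at the transition state.

The pair of carbons to look at now is C5 and C8, next to C4 and C2: at 25% of the stretch of the path in which the bonds change, the electronic energy at B3LYP-D3(BJ)/def2-SVP in the gas phase is 4.5 kcal/mol above the complex of the two partners, with C4-C2 at 2.75 Å (bond order 0.16), C5-C8 at 1.75 Å (0.58). For each bond on its own, C5-C8 is half changed at 23% of the stretch of the path in which the bonds change, and C4-C2 is half changed at 64% of that stretch. The path runs in two stages through a single transition state, with no minimum between them.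

Now look at C4, the carbon with the two fluorine atoms, and at C2: at 75% of the stretch of the path in which the bonds change, the electronic energy at B3LYP-D3(BJ)/def2-SVP in the gas phase is 14.7 kcal/mol below the complex of the two partners, with C4-C2 at 2.08 Å (bond order 0.62), C5-C8 at 1.51 Å (0.94).

At 75% of that stretch the path is not yet at its end: the energy there lies 55.0 kcal/mol above the minimum at the product end of the path. The step as a whole comes with a -69.7 kcal/mol reaction energy at B3LYP-D3(BJ)/def2-SVP in the gas phase, in electronic energy, between the minima at the two ends of the path.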